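`C[C:4]#[N+:8][CH2-:3].COC(=O)O[CH:5]=[CH2:9]>>COC(=O)O[C@H:5]1[CH2:3][N:8]=[C:4](C)[CH2:9]1`

`[CH:4]#[N+:8][CH2-:3].COC(=O)O[CH:5]=[CH2:9]>>COC(=O)O[C@H:5]1[CH2:3][N:8]=[CH:4][CH2:9]1`

One class holds both reactions shown: taken from left to right as drawn, either one is a 1,3-dipolar cycloaddition of a nitrile ylide to an alkene.

Both reactions have the same alkene on the left-hand side: C5 carries the oxygen of a carbonate group and is double-bonded to the methylene carbon C9. Beside it stands a nitrile ylide, a chain of three atoms in which the methylene end C3 bears a formal negative charge, N8 bears a formal positive charge, and N8 is triple-bonded to C4. The right-hand side of each reaction is one molecule, a five-membered ring of C3, N8, C4, C9 and C5, with the carbonate group on C5. Two bonds are new on that side: C4-C9 forms, and C3-C5 forms. C9-C5 drops to a single bond. The triple bond of the ylide stands there as a carbon-nitrogen double bond inside the ring, and the two formal charges are gone. The one change from member to member lies on C4: the hydrogen member has a hydrogen atom there, the methyl member a methyl group. On the left-hand side this group sits on the nitrile carbon of the ylide; on the right-hand side it sits on the ring carbon double-bonded to N8. C4 is itself an atom whose bonds change: the group sits on such an atom on both sides.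

A reaction energy is, for both members, the difference between the separate, relaxed molecules of the two sides, left-hand side subtracted from right-hand side; neither the kind of energy nor the level changes: each number is an electronic reaction energy at B3LYP-D3(BJ)/def2-SVP; lower means further towards the negative; at 1.0 kcal/mol or less apart, two reaction energies are too close to call; the four numbers rest on the structures optimised in the gas phase. For the reaction energy in the gas phase the calculation returns -73.0 kcal/mol for the methyl member and -71.3 kcal/mol for the hydrogen member; the difference comes to 1.7 kcal/mol, and the lower value belongs to the methyl member. In a conductor-like polarizable continuum model of toluene, -73.4 kcal/mol is computed as the reaction energy of the methyl member, -71.4 kcal/mol as that of the hydrogen member; the two differ by 2.0 kcal/mol, with the methyl member the lower. The hydrogen member's reaction energy less the methyl member's equals the energy of an exchange on paper, in which the hydrogen member's reaction runs forwards and the methyl member's backwards. From the gas phase to the conductor-like model of toluene, -0.4 kcal/mol is the shift of the methyl member's reaction energy and -0.1 kcal/mol that of the hydrogen member's; with its sign, the difference is +1.7 kcal/mol before and +2.0 kcal/mol after the change, 0.3 kcal/mol apart. In this class, where 328 pairs of 315 reactions are counted, 0.2 kcal/mol is the median size of a difference's change, 0.3 kcal/mol that of a reaction energy's shift; in eight pairs out of ten the change is 0.3 kcal/mol or less; ranking is possible in the gas phase for 225 pairs: in the conductor-like model of toluene the ranking comes out the same in 220, opposite in none, too close to call in 5; this pair was itself counted for the class. For a pair of the class that was not counted, the difference in the gas phase is kept as the estimate in the conductor-like model of toluene, with 0.3 kcal/mol either way covering eight cases out of ten; the lower member stays the lower in 220 of 225 pairs that can be ranked; for a single reaction energy the median shift is 0.3 kcal/mol: above a difference's 0.2 kcal/mol, yet under twice that; the counts compare one setting with the other and give no verdict on the continuum model. This pair's own difference changes by 0.3 kcal/mol between the two settings, within the rule's 0.3 kcal/mol; the methyl member stays the lower member, in the gas phase and in the conductor-like model of toluene.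

How often such an estimate holds was counted on some computed cases of the class; for further cases it may hold less often.

The gas-phase reaction energies are better taken from ωB97M-V/def2-TZVP, which on the same geometries gives -80.5 kcal/mol for the methyl member and -78.2 kcal/mol for the hydrogen member.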